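I start with what is drawn. The hydrogen member is `CN[C:5]12N[N:4]1[CH:6]=[CH:1]2` and the amino member is `CN[C:5]12N[N:4]1[C:6](N)=[CH:1]2`. In each a three-membered ring and a four-membered ring share the C5-N4 bond. C5 carries the methylamino group. N4 is bonded to C6, and C6 is doubly bonded to C1, which closes back to C5. The C5-N4 bond breaks, and a five-membered ring is left: `CNc1ccn[nH]1` from one, `CNc1cc(N)n[nH]1` from the other.

What is changed? Only the group on C6. C6 is joined directly to N4, one of the two atoms that part. It is one atom away from C5, by way of C1. I note that and move on.

Now the view from the structures alone. The forecaster reasoned that the electron pair of the stretching bond would move toward N4 and leave C5 with cationic character. The forecaster thought that the methylamino group would steady this charge equally in both members. It reasoned that an amino group on C6 would push electron density onto C1 and spread the charge out to the amino nitrogen. The forecaster argued that this donor next to N4 should also meet repulsion from the growing lone-pair density there. It thought the amino group would raise the reactant somewhat as well. The forecaster expected the amino member to have the lower barrier, with a gap kept in check by the partial cancelling of these effects.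

I need energies now, and their convention: the level is ωB97M-V/def2-TZVP//B3LYP-D3(BJ)/def2-SVP in the gas phase and the energies are given in electronic energy, unless something else is named; a barrier is counted from the minimum at the reactant end of the path. On the order of the two barriers: the blind forecast that the amino member would have the lower barrier holds: the barrier in electronic energy above the minimum at the reactant end of the path at ωB97M-V/def2-TZVP//B3LYP-D3(BJ)/def2-SVP in the gas phase for the hydrogen member, 9.9 kcal/mol, is higher than that for the amino member, 6.5 kcal/mol. The barrier in electronic energy above the minimum at the reactant end of the path at ωB97M-V/def2-TZVP//B3LYP-D3(BJ)/def2-SVP in the gas phase of the amino member lies 3.4 kcal/mol below that of the hydrogen member. As to the size of the gap, the blind forecast of 2.0 kcal/mol for the gap by which the amino member would lie below the other, both barriers taken in electronic energy above the minimum at the reactant end of the path at ωB97M-V/def2-TZVP//B3LYP-D3(BJ)/def2-SVP in the gas phase, came out 1.4 kcal/mol too small, which counts as a hit.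

Next I look at the two saddle points. One note on terms: bond orders are Wiberg bond orders in the IAO basis, at B3LYP-D3(BJ)/def2-SVP. In the calculation, the transition state is central in both members. For the breaking bond itself, the two members are about the same in the C5-N4 distance and the share of its change in bond order that C5-N4 has made, all at the transition state.

Where does each step end? At the product side, the reaction energy in electronic energy between the minima at the two ends of the path at ωB97M-V/def2-TZVP//B3LYP-D3(BJ)/def2-SVP in the gas phase for the amino member, -72.6 kcal/mol, is higher than that for the hydrogen member, -78.8 kcal/mol.

Finally the geometry's own level. There the hydrogen member has a 7.7 kcal/mol barrier in electronic energy above the minimum at the reactant end of the path at B3LYP-D3(BJ)/def2-SVP in the gas phase for the hydrogen member. The amino member has a 4.7 kcal/mol barrier in electronic energy above the minimum at the reactant end of the path at B3LYP-D3(BJ)/def2-SVP in the gas phase for the amino member.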